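In `[CH2:9]=[S+:7][O-:3].CO[CH:8]=[CH2:4]>>CO[C@H:8]1[O:3][S:7][CH2:9][CH2:4]1`, the bonds that have to be made are C9-C4 and O3-C8. The step drawn here, read from left to right, is a 1,3-dipolar cycloaddition of a sulfine (a thiocarbonyl oxide) to an alkene. The sulfine `[CH2:9]=[S+:7][O-:3]` has its methylene carbon C9 doubly bonded to S7; S7 bears a formal positive charge and the terminal atom O3 a formal negative charge. The alkene `[CH2:4]=[CH:8]OC` is methyl vinyl ether, with C4 as its unsubstituted methylene end and C8 as the carbon that carries the methoxy group. The new bonds pair the sulfine's carbon end with that methylene end and its oxygen end with the methoxy-bearing carbon. C9-S7 drops to a single bond. C4-C8 drops to a single bond. The product `CO[C@@H:8]1[CH2:4][CH2:9][S:7][O:3]1` is a saturated five-membered ring of O3, S7, C9, C4 and C8, and its drawing shows no formal charge. C8 is a stereocentre of this ring, holding the methoxy group and one hydrogen, and the drawing gives it a single configuration. The class is one in which two molecules become one; both reaction energies are taken between the separate, relaxed molecules of the two sides, the reactant side's energy being taken off the product side's; energies, geometries and harmonic frequencies alike come from B3LYP-D3(BJ)/def2-SVP, gas phase. In electronic energy the reaction energy is -50.5 kcal/mol, with zero-point energy -45.5 kcal/mol: this step's correction comes to +5.0 kcal/mol. Every vibration keeps some energy even at absolute zero, its zero-point energy; where two molecules join, part of their translation and rotation turns into new vibrations, which add to the product side's zero-point energy. Across all classes, over 22,029 computed steps in which two molecules become one (none larger than 28 non-hydrogen atoms), the median of the corrections is +4.5 kcal/mol and four in five fall between +3.4 kcal/mol and +5.6 kcal/mol; so a step of no known class is estimated by its electronic reaction energy plus 4.5 kcal/mol, with 1.1 kcal/mol as the margin. That count is mostly of cycloadditions, though, and a whole class of any kind can lie outside its margin. For the 512 steps counted in this class alone the correction has a median of +4.7 kcal/mol and spans +4.3 kcal/mol to +5.1 kcal/mol in four cases of five; this step's own correction lies inside that range. The reaction energy with zero-point energy of a further step of this class is estimated by its electronic reaction energy plus 4.7 kcal/mol, the margin being 0.4 kcal/mol, that range's farthest reach from its median; such a margin covers the correction alone and says nothing of how accurate either reaction energy is. For this step the count of molecules alone leads to -46.0 kcal/mol, the calculation to -45.5 kcal/mol: a gap of 0.5 kcal/mol, inside the count's margin of 1.1 kcal/mol. The class's rule on this step: -50.5 kcal/mol plus 4.7 kcal/mol gives -45.8 kcal/mol, 0.3 kcal/mol from the computed -45.5 kcal/mol, inside the class's margin of 0.4 kcal/mol; the nearer estimate is the class's. Oxidised sulfur needs a larger basis than def2-SVP. On the same geometries the more reliable ωB97M-V/def2-TZVP gives this step an electronic reaction energy of -41.0 kcal/mol.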